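`C[N+:4](C)([O-:1])[CH2:6]/[CH:3]=[CH:8]/C1CCC1`

I start with what is drawn. N4 carries two methyl groups, the oxygen O1 and the methylene carbon C6. N4 bears the positive formal charge and O1 the negative one. C6 is joined to C3, C3 is double-bonded to C8, and C8 bears the cyclobutyl group. Here is the step: `C[N+:4](C)([O-:1])[CH2:6]/[CH:3]=[CH:8]/C1CCC1>>C[N:4](C)[O:1][C@@H:8](C1CCC1)[CH:3]=[CH2:6]`.

The step drawn here, read from left to right, is a [2,3]-Meisenheimer rearrangement of an allylic amine oxide.

I read the drawn changes next. C8-O1 forms and C6-N4 breaks. C3-C6 rises to a double bond, and C8-C3 drops to a single bond. How high is the climb? One would expect it to depend on the carbon-nitrogen bond to the charged nitrogen. The forecaster reasoned that the neighbouring oxide weakened that bond already. It thought the allyl unit would take on partial radical or anionic character at C8. The forecaster judged that the cyclobutyl group would slow the oxygen a little, and that it would also stabilize electron deficiency at C8. The two methyl groups should leave the cyclic geometry unimpeded. The forecaster concluded that the climb would be thermally accessible.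

Where does the step end? The forecaster expected the product to lie below the reactant. It reasoned that relief of the poorly screened charge separation would be worth a great deal. It also thought that a carbon-oxygen bond would be stronger than the carbon-nitrogen bond it replaced. The move from an internal to a terminal alkene should cost some of that back.

Now I need energies. Energies are given in electronic energy at ωB97M-V/def2-TZVP//B3LYP-D3(BJ)/def2-SVP in the gas phase and a barrier is counted from the reactant at its lowest located minimum, unless something else is named. The calculation gives a 21.0 kcal/mol barrier at ωB97M-V/def2-TZVP//B3LYP-D3(BJ)/def2-SVP in the gas phase, in electronic energy, above the reactant at its lowest located minimum. For the climb itself, the blind forecast of 23.0 kcal/mol for the barrier in electronic energy above the reactant at its lowest located minimum at ωB97M-V/def2-TZVP//B3LYP-D3(BJ)/def2-SVP in the gas phase was 2.0 kcal/mol too high, which counts as a hit.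

I take that bare value as my base and go through the kinds of energy one at a time. Next comes a 19.5 kcal/mol barrier at ωB97M-V/def2-TZVP//B3LYP-D3(BJ)/def2-SVP in the gas phase, in electronic energy with zero-point energy, above the reactant at its lowest located minimum. Then I take a 19.3 kcal/mol barrier at ωB97M-V/def2-TZVP//B3LYP-D3(BJ)/def2-SVP in the gas phase, in enthalpy, above the reactant at its lowest located minimum. Free energy brings me to a 20.3 kcal/mol barrier at ωB97M-V/def2-TZVP//B3LYP-D3(BJ)/def2-SVP in the gas phase, in free energy (harmonic, 1 atm), above the reactant at its lowest located minimum.

The low modes need a word. Low modes after Grimme means that each vibration's entropy lies between that of a harmonic oscillator and that of a free rotor, closer to the rotor the softer the vibration, while zero-point energy and enthalpy stay harmonic. That treatment yields a 19.9 kcal/mol barrier at ωB97M-V/def2-TZVP//B3LYP-D3(BJ)/def2-SVP in the gas phase, in free energy (low modes after Grimme, 1 atm), above the reactant at its lowest located minimum. For the other standard state I note a 20.3 kcal/mol barrier at ωB97M-V/def2-TZVP//B3LYP-D3(BJ)/def2-SVP in the gas phase, in free energy (harmonic, 1 M), above the reactant at its lowest located minimum and a 19.9 kcal/mol barrier at ωB97M-V/def2-TZVP//B3LYP-D3(BJ)/def2-SVP in the gas phase, in free energy (low modes after Grimme, 1 M), above the reactant at its lowest located minimum.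

Until now I have counted from the reactant at its lowest located minimum. The path has a starting minimum of its own. Counting from there, I get a 19.6 kcal/mol barrier at ωB97M-V/def2-TZVP//B3LYP-D3(BJ)/def2-SVP in the gas phase, in electronic energy, above the minimum at the reactant end of the path.

Now the end of the step. The path shows a -14.6 kcal/mol reaction energy at ωB97M-V/def2-TZVP//B3LYP-D3(BJ)/def2-SVP in the gas phase, in electronic energy, between the minima at the two ends of the path. The geometry method has a -16.8 kcal/mol reaction energy at B3LYP-D3(BJ)/def2-SVP in the gas phase, in electronic energy, between the minima at the two ends of the path. The full search finds a -13.4 kcal/mol reaction energy at ωB97M-V/def2-TZVP//B3LYP-D3(BJ)/def2-SVP in the gas phase, in electronic energy, between the reactant and the product, each at its lowest located minimum. The blind forecast of -26.0 kcal/mol for the reaction energy in electronic energy between the reactant and the product, each at its lowest located minimum at ωB97M-V/def2-TZVP//B3LYP-D3(BJ)/def2-SVP in the gas phase was 12.6 kcal/mol too low.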